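The bonds to be made and broken in `CC(C)[N:3]1[CH2:1][CH2:4][C:6]1=O>>CC(C)[N:3]=[C:6]=O.[CH2:1]=[CH2:4]` all lie among C1, C4, C6 and N3.

As drawn, from left to right, this step is a [2+2] cycloreversion of a beta-lactam to an alkene and an isocyanate.

The reactant `CC(C)[N:3]1[CH2:1][CH2:4][C:6]1=O` is a lactam whose ring runs from N3 through C1, C4 and C6 back to N3, four atoms in all. The product side holds two separate molecules: the isocyanate `CC(C)[N:3]=[C:6]=O`, which contains N3 and C6, and ethene `[CH2:1]=[CH2:4]`, which contains C1 and C4. C4-C6 breaks, and C1-N3 breaks as well. No new pair of atoms is joined: C4-C1, a single bond in the ring, rises to a double bond in ethene, and N3-C6, the single amide bond, rises to a double bond in the isocyanate. The oxygen on C6 is a carbonyl oxygen, and C6 on the product side bears two double bonds, one to N3 and one to that oxygen. An isopropyl group sits on N3. C1 and C4 are methylene carbons that carry no substituent.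

In this class one molecule becomes two; energies, geometries and harmonic frequencies alike come from B3LYP-D3(BJ)/def2-SVP, gas phase; each reaction energy is the difference between the separate, relaxed molecules of the two sides: what the product side has, less what the reactant side has; each species counts as an ideal gas at 1 atm, 298.15 K. This step's reaction energy: 18.4 kcal/mol in electronic energy, 2.6 kcal/mol in free energy; the correction is -15.8 kcal/mol. -12.9 kcal/mol is the entropy term by itself: splitting one molecule into two trades vibration for translation and rotation; the remaining -2.9 kcal/mol of the correction comes from zero-point energy and thermal enthalpy. Over all 8,144 computed steps in which one molecule becomes two, whatever their class, none larger than 24 non-hydrogen atoms, the median of the corrections is -15.1 kcal/mol and four in five fall between -17.1 kcal/mol and -13.3 kcal/mol; where no class is known, take 15.1 kcal/mol off the electronic reaction energy and keep a margin of 2.0 kcal/mol. That margin comes from the steps counted, most of which lose a small molecule, and does not hold for every class: many steps that split a molecule take off about 18 kcal/mol. In this one class 46 steps are counted: median correction -16.8 kcal/mol, four fifths of them between -17.9 kcal/mol and -16.2 kcal/mol; this step lies over that range. The reaction energy in free energy of a further step of this class is estimated by its electronic reaction energy less 16.8 kcal/mol, the margin being 1.1 kcal/mol (how far that range reaches from its median); what the margin covers is the correction's spread, not the error of a reaction energy. For this step the coarser estimate is 3.3 kcal/mol, the computed value 2.6 kcal/mol: 0.7 kcal/mol away, inside the coarser rule's margin of 2.0 kcal/mol. By the class's median, 18.4 kcal/mol less 16.8 kcal/mol, the estimate for this step is 1.6 kcal/mol: a gap of 1.0 kcal/mol to the computed 2.6 kcal/mol, inside the class's margin of 1.1 kcal/mol; the nearer estimate is the coarser one; a step beyond the end of the class's range that lies nearer the median can still lie inside the class's margin, which is that range's longer side.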